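`C/[N:6]=[C:4](\C)[O:3][c:7]1cccc(Cl)c1`

What has to be made and broken at C7, O3 and N6 in `C/[N:6]=[C:4](\C)[O:3][c:7]1cccc(Cl)c1>>C[N:6]([C:4](C)=[O:3])[c:7]1cccc(Cl)c1`?

As drawn, from left to right, this step is a Chapman rearrangement.

What is the molecule on the left? It is an aryl imidate. N6 and C4 share a double bond, C4 and O3 share a single bond, and O3 is tied to the aromatic ring through the ring carbon C7.

What is the molecule on the right? It is a tertiary amide. C4 is now the carbonyl carbon, with O3 as its oxygen, and N6 is the amide nitrogen, tied to the aromatic ring through the same ring carbon C7.

Which bonds are new on the right, and which are gone? C7-N6 forms, and it is the new bond of the step. C7-O3 breaks, and the drawing on the right has no such bond. Between the atoms of the middle of the molecule, O3-C4 rises to a double bond and C4-N6 drops to a single bond.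

What sits at the reacting atoms? C7 belongs to a benzene ring with a chlorine atom meta to it. C4 bears a methyl group, and N6 bears a second one. Neither molecule is drawn with a formal charge.

Geometries, harmonic frequencies and energies are all computed at B3LYP-D3(BJ)/def2-SVP in the gas phase; a reaction energy here is the product side's energy less the reactant side's, taken between the reactant and the product, each at its lowest located minimum; the class is one in which one molecule becomes another. This step's reaction energy is -20.7 kcal/mol in electronic energy and -20.2 kcal/mol with zero-point energy: a correction of +0.5 kcal/mol. Zero-point energy is what vibrations hold even at absolute zero; as many molecules leave as entered, and what changes is how stiff the vibrations are. For the 14,077 computed steps of whatever class in which one molecule becomes another, the largest with 26 non-hydrogen atoms, the corrections centre on a median of 0.0 kcal/mol, with four in five between -0.9 kcal/mol and +1.8 kcal/mol; for a step whose class is not counted, that gives: the electronic reaction energy as it stands, margin 1.8 kcal/mol. Set apart as this class, 151 counted steps show a median correction of +0.6 kcal/mol, with +0.3 kcal/mol to +0.8 kcal/mol for four in five; this step lies inside that range. Knowing the class sharpens the estimate: add 0.6 kcal/mol to the electronic reaction energy of a further step to reach the one with zero-point energy, margin 0.3 kcal/mol, that range's farthest reach from its median; neither margin says how accurate a reaction energy is at this level: each measures the spread of the correction. Worked on this step, the rule by the count of molecules keeps -20.7 kcal/mol; computed: -20.2 kcal/mol; 0.5 kcal/mol apart, inside the count's margin of 1.8 kcal/mol. The class's rule yields -20.7 kcal/mol plus 0.6 kcal/mol, that is -20.1 kcal/mol, and leaves 0.1 kcal/mol to the computed -20.2 kcal/mol: inside the class's margin of 0.3 kcal/mol; on this step the class's rule is the closer of the two.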